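A: What do people mean by "the barrier" for this reaction, and is there just one number?

B: Start with the drawing. In `O=[C:4]=[CH:9]Br`, C9 carries a bromine and a hydrogen, and its neighbour C4 holds the oxygen. In `C[C:6](F)=[C:5]=O`, C6 carries a methyl group and a fluorine, and its neighbour C5 holds the oxygen. C9-C5 forms and C4-C6 forms. C9-C4 drops to a single bond, and so does C6-C5. The product `C[C@]1(F)C(=O)[C@@H](Br)C1=O` is drawn with a four-membered carbon ring. The step drawn here, read from left to right, is a [2+2] cycloaddition of two ketenes to a cyclobutane-1,3-dione.

Two questions are open. How high is the saddle point on the way to that ring? And how far does its height move when the kind of energy, the level of theory or the medium changes?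

Here, barriers are counted from the separated molecules; unless something else is named they are given in electronic energy, in the gas phase, at ωB97M-V/def2-TZVP//B3LYP-D3(BJ)/def2-SVP. On that footing the step has a barrier of 9.3 kcal/mol in electronic energy above the separated molecules at ωB97M-V/def2-TZVP//B3LYP-D3(BJ)/def2-SVP in the gas phase. That is the bare electronic energy, the bottom rung of a ladder of kinds of energy. The next rung carries a barrier of 10.1 kcal/mol in electronic energy with zero-point energy above the separated molecules at ωB97M-V/def2-TZVP//B3LYP-D3(BJ)/def2-SVP in the gas phase. The enthalpy of activation is the enthalpy of the saddle point, measured from that of the separated molecules. For this step the calculation reports a barrier of 9.7 kcal/mol in enthalpy above the separated molecules at ωB97M-V/def2-TZVP//B3LYP-D3(BJ)/def2-SVP in the gas phase. Then comes a barrier of 22.5 kcal/mol in free energy (harmonic, 1 atm) above the separated molecules at ωB97M-V/def2-TZVP//B3LYP-D3(BJ)/def2-SVP in the gas phase. A different handling of the low modes gives a barrier of 23.1 kcal/mol in free energy (low modes after Grimme, 1 atm) above the separated molecules at ωB97M-V/def2-TZVP//B3LYP-D3(BJ)/def2-SVP in the gas phase. The final choice on the ladder is the standard state. The harmonic treatment then carries a barrier of 20.6 kcal/mol in free energy (harmonic, 1 M) above the separated molecules at ωB97M-V/def2-TZVP//B3LYP-D3(BJ)/def2-SVP in the gas phase. With the low modes handled the other way, the step shows a barrier of 21.2 kcal/mol in free energy (low modes after Grimme, 1 M) above the separated molecules at ωB97M-V/def2-TZVP//B3LYP-D3(BJ)/def2-SVP in the gas phase.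

Now hold the structures still and change the level of theory. On the geometries optimised at B3LYP-D3(BJ)/def2-SVP, the saddle point's and those of the minima on both sides, the barrier in electronic energy above the separated molecules in the gas phase comes to 4.2 kcal/mol at B3LYP-D3(BJ)/def2-SVP, 2.8 kcal/mol at B3LYP-D3(BJ)/6-31G(d), 5.2 kcal/mol at PBE0-D3(BJ)/def2-TZVP, 11.2 kcal/mol at ωB97X-D/def2-TZVP and 9.3 kcal/mol at ωB97M-V/def2-TZVP. Some of these can be set directly against the level of the geometries. Staying with the same functional, set against B3LYP-D3(BJ)/def2-SVP, B3LYP-D3(BJ)/6-31G(d)//B3LYP-D3(BJ)/def2-SVP lowers the barrier, counted from the separated molecules, by 1.4 kcal/mol, both in electronic energy in the gas phase. Moving to another functional and basis set, set against B3LYP-D3(BJ)/def2-SVP, PBE0-D3(BJ)/def2-TZVP//B3LYP-D3(BJ)/def2-SVP raises the barrier, counted from the separated molecules, by 1.1 kcal/mol, both in electronic energy in the gas phase. Next, set against B3LYP-D3(BJ)/def2-SVP, ωB97X-D/def2-TZVP//B3LYP-D3(BJ)/def2-SVP raises the barrier, counted from the separated molecules, by 7.1 kcal/mol, both in electronic energy in the gas phase.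

The medium comes at the end: two solvents, each treated with two continuum models. Going from the gas phase to a conductor-like polarizable continuum model of acetonitrile at B3LYP-D3(BJ)/def2-SVP, in electronic energy, lowers the barrier, counted from the separated molecules, by 2.7 kcal/mol. Then, going from the gas phase to the SMD (solvation model based on density) continuum model of acetonitrile at B3LYP-D3(BJ)/def2-SVP, in electronic energy, lowers the barrier, counted from the separated molecules, by 3.1 kcal/mol. For the other solvent, going from the gas phase to a conductor-like polarizable continuum model of toluene at B3LYP-D3(BJ)/def2-SVP, in electronic energy, lowers the barrier, counted from the separated molecules, by 1.4 kcal/mol. Finally, going from the gas phase to the SMD (solvation model based on density) continuum model of toluene at B3LYP-D3(BJ)/def2-SVP, in electronic energy, lowers the barrier, counted from the separated molecules, by 1.5 kcal/mol.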